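Note to self, reading the drawing. Start with the groups at the reacting atoms: on one side stands diazomethane, `[CH2:3]=[N+:6]=[N-:9]`, where C3 carries two hydrogens and is joined to N6, which is joined to the terminal N9; on the other stands a terminal alkyne, `c1coc([C:5]#[CH:4])n1`, with one hydrogen on C4 and an oxazole ring on C5. The product side is the single molecule `c1coc([C:5]2=[CH:4][N:9]=[N:6][CH2:3]2)n1`. As drawn, from left to right, this step is a 1,3-dipolar cycloaddition of a diazo compound to an alkyne.

In diazomethane, N6 carries a formal plus and N9 a formal minus. The oxazole ring is bound to C5 through its carbon between the ring oxygen and the ring nitrogen. The product is neutral on every atom, and it has a new ring of five atoms: C3, C5, C4, N9 and N6. Two bonds are new. C3-C5 joins the methylene end of the diazo unit to the alkyne carbon bearing the oxazole ring, and N9-C4 joins the terminal nitrogen to the alkyne carbon bearing the hydrogen. C3-N6 drops to a single bond. C5-C4, drawn triple in the alkyne, is drawn double in the product. C5 now has three carbon neighbours: the oxazole carbon, C3 and C4.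

Reaction energies are differences between the separate, relaxed molecules of the two sides; the two levels differ in how the energy is computed, not in the structures: the geometries are those of B3LYP-D3(BJ)/def2-SVP; all energies are electronic energies in the gas phase. For this step the calculation gives a reaction energy of -57.8 kcal/mol at M06-2X/def2-TZVP and of -61.7 kcal/mol at ωB97M-V/def2-TZVP; the shift is -3.9 kcal/mol. Among the 479 steps counted for this class, shifts run from -6.2 kcal/mol to -4.4 kcal/mol in eight cases of ten, with a median of -5.3 kcal/mol; this step is among those counted and lies over that span. On a further step of the class, take 5.3 kcal/mol off the value at M06-2X/def2-TZVP, and the result estimates that step's reaction energy at ωB97M-V/def2-TZVP; 0.9 kcal/mol is the margin, that span's farthest reach from its median; the margin is on the shift between the two levels alone, not on how accurate either level is. Applied to this step, the rule turns -57.8 kcal/mol into -63.1 kcal/mol (less 5.3 kcal/mol), against -61.7 kcal/mol at ωB97M-V/def2-TZVP, a gap of 1.4 kcal/mol, outside the margin.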